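In `C[C@H:1]1[C:5](c2ccc(Br)cc2)=[CH:8][CH2:7][S:6]1(=O)=O>>C/[CH:1]=[C:5](\c1ccc(Br)cc1)[CH:8]=[CH2:7].O=[S:6]=O`, the reactant carries a methyl group on C1, a para-bromophenyl group on C5 and two oxo groups on S6. As drawn, from left to right, this step is a cheletropic loss of sulfur dioxide from a 3-sulfolene to a diene. The reactant is a five-membered ring of S6, C1, C5, C8 and C7, with S6 as its one ring atom other than carbon. S6 is a sulfone centre, bonded to four atoms: the two oxygens, C1 and C7. C1 also bears one hydrogen and is the one stereocentre of the reactant, drawn with a defined configuration. C5 bears no hydrogen, and C5-C8 is the one carbon-carbon double bond of the reactant. C8 bears one hydrogen, and C7 is a methylene carbon between C8 and S6. Two bonds break, C1-S6 and C7-S6, and both of them start from S6. S6 leaves with its two oxygens as sulfur dioxide, where it is bonded to those oxygens alone. The four carbons C1, C5, C8 and C7 make up the open chain of the diene. C1-C5 rises to a double bond, C8-C7 rises to a double bond, and C5-C8 drops to a single bond. C1 and C7 are the two ends of that diene, and C7 is an unsubstituted methylene end. C1 is no longer a stereocentre in the product. The C1-C5 double bond is drawn with a defined geometry, with the methyl group and the bromophenyl group on the same side. The zero of every barrier is the reactant at its lowest located minimum; the geometries are those optimised in the gas phase, and a solvent model enters by single-point energies on them; the level is B3LYP-D3(BJ)/def2-SVP throughout, and the kind of energy is electronic. This step's barrier stands at 20.2 kcal/mol in the gas phase and at 21.3 kcal/mol in a conductor-like polarizable continuum model of toluene; that makes a shift of +1.1 kcal/mol. With 494 steps of this class counted, the shift of the barrier has +0.7 kcal/mol as its median and +0.1 kcal/mol to +1.2 kcal/mol as the span of eight in ten; this step belongs to those counted and lies within that span. As for a further step of this class, add 0.7 kcal/mol to its barrier in the gas phase to estimate the one in the conductor-like model of toluene, in most cases within 0.6 kcal/mol, the farthest that the span runs from its median; no error of a continuum model is in that margin, only the spread of the shift; at 0.6 kcal/mol the margin is over half of the median's 0.7 kcal/mol: the rule says which way the barrier shifts rather than how far. Worked through for this step, 20.2 kcal/mol plus 0.7 kcal/mol equals 20.9 kcal/mol; in the conductor-like model of toluene the calculation finds 21.3 kcal/mol, and that leaves 0.4 kcal/mol, inside the margin; the barrier in the gas phase, left as it is, lies 1.1 kcal/mol from the value computed in the conductor-like model of toluene.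

How often such an estimate holds was counted on some computed cases of the class; for further cases it may hold less often.

On the same geometries the more reliable ωB97M-V/def2-TZVP gives this step a gas-phase barrier of 32.7 kcal/mol.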